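The bonds to be made and broken are what has to be pinned down at the start, and the drawing holds them: `Fc1ccccc1C(c1ccccc1F)[S@@H+:7][SiH2-:6]>>Fc1ccccc1C(c1ccccc1F)[S:7][SiH3:6]`. Si6-H7 forms and S7-H7 breaks, in the same step, and H7 is the atom that changes partner. The step drawn here, read from left to right, is a shift of a hydrogen from sulfur to silicon in the Lewis adduct of a silylene with a single thiol molecule, the second half of the insertion into the S-H bond, computed in the gas phase.

What can be read off the left-hand side? S7 carries a formal positive charge and holds three neighbours: H7, Si6 and the carbon that bears two fluorophenyl rings. Si6 carries a formal negative charge and two further hydrogens. On the right-hand side both formal charges are gone, S7 holds two neighbours, and Si6 holds three hydrogens, the former H7 among them. The carbon and its two rings are drawn alike on both sides and carry no reaction label.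

That much the drawing settles. The rest has to be asked. How high is the saddle point between the two ends? Is that height one number, or does it depend on how it is computed? Does it stay where it is when the geometries are kept and only the level of the energy is exchanged? What does a continuum medium do to it? And where does the step end in energy?

Before a height can be quoted, its terms must be fixed: unless something else is named, an energy here is an electronic energy at ωB97M-V/def2-TZVP on geometries from B3LYP-D3(BJ)/def2-SVP in the gas phase and a barrier is counted from the reactant at its lowest located minimum. For this step the calculation gives a barrier that comes to 18.8 kcal/mol in electronic energy above the reactant at its lowest located minimum at ωB97M-V/def2-TZVP//B3LYP-D3(BJ)/def2-SVP in the gas phase.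

One level gives one number. What do other levels give on the very same structures? On the geometries optimised at B3LYP-D3(BJ)/def2-SVP, the saddle point's and those of the minima on both sides, the barrier in electronic energy above the reactant at its lowest located minimum in the gas phase comes to 16.0 kcal/mol at B3LYP-D3(BJ)/def2-SVP, 18.6 kcal/mol at B3LYP-D3(BJ)/6-31G(d), 16.0 kcal/mol at PBE0-D3(BJ)/def2-TZVP, 16.9 kcal/mol at ωB97X-D/6-311+G(d,p) and 18.8 kcal/mol at ωB97M-V/def2-TZVP.

Take these one at a time, each against the level that produced the geometries. From B3LYP-D3(BJ)/def2-SVP to B3LYP-D3(BJ)/6-31G(d)//B3LYP-D3(BJ)/def2-SVP the barrier, counted from the reactant at its lowest located minimum, rises by 2.6 kcal/mol; both barriers are in electronic energy in the gas phase. The next comparison is of the same kind: from B3LYP-D3(BJ)/def2-SVP to PBE0-D3(BJ)/def2-TZVP//B3LYP-D3(BJ)/def2-SVP the barrier, counted from the reactant at its lowest located minimum, moves by 0.0 kcal/mol: the two values count as about the same; both barriers are in electronic energy in the gas phase. A third comparison remains, again on the same geometries: from B3LYP-D3(BJ)/def2-SVP to ωB97X-D/6-311+G(d,p)//B3LYP-D3(BJ)/def2-SVP the barrier, counted from the reactant at its lowest located minimum, moves by 0.9 kcal/mol: the two values count as about the same; both barriers are in electronic energy in the gas phase.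

So far the molecule has stood alone. What happens to the height once a continuum surrounds it? Going from the gas phase to a conductor-like polarizable continuum model of acetonitrile at B3LYP-D3(BJ)/def2-SVP, in electronic energy, raises the barrier, counted from the reactant at its lowest located minimum, by 2.7 kcal/mol. A second model of that medium brings its own figure: going from the gas phase to the SMD (solvation model based on density) continuum model of acetonitrile at B3LYP-D3(BJ)/def2-SVP, in electronic energy, raises the barrier, counted from the reactant at its lowest located minimum, by 2.5 kcal/mol. The remaining medium brings one more: going from the gas phase to a conductor-like polarizable continuum model of toluene at B3LYP-D3(BJ)/def2-SVP, in electronic energy, raises the barrier, counted from the reactant at its lowest located minimum, by 1.5 kcal/mol.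

One question is left: where does the step lead? The step has a reaction energy of -44.2 kcal/mol in electronic energy between the minima at the two ends of the path at B3LYP-D3(BJ)/def2-SVP in the gas phase. The path shows a reaction energy of -45.9 kcal/mol in electronic energy between the minima at the two ends of the path at ωB97M-V/def2-TZVP//B3LYP-D3(BJ)/def2-SVP in the gas phase.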